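This case begins with the frontier orbital energies of the two molecules in the step `C/[N+:6]([CH2-:3])=[CH:2]\C#N.COC[N:1]=[CH2:9]>>COC[N:1]1[CH2:3][N:6](C)[C@@H:2](C#N)[CH2:9]1`. Partner A is `[CH2-:3]/[N+:6](C)=[CH:2]/C#N`, which bears C2, C3 and N6, and partner B is `[CH2:9]=[N:1]COC`, which bears N1 and C9. For partner A the calculation places the HOMO of partner A at -5.3 eV at B3LYP-D3(BJ)/def2-SVP and the LUMO of partner A at -1.5 eV at B3LYP-D3(BJ)/def2-SVP. Partner B has the HOMO of partner B at -6.9 eV at B3LYP-D3(BJ)/def2-SVP and the LUMO of partner B at -0.6 eV at B3LYP-D3(BJ)/def2-SVP.

The step drawn here, read from left to right, is a 1,3-dipolar cycloaddition of an azomethine ylide to an imine.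

Reading the drawing, C2 carries the cyano group, N6 carries a methyl group and N1 carries the methoxymethyl group, while C3 and C9 are methylene ends. Two bonds form, C2-C9 and C3-N1, and C9-N1 and C2-N6 each drop to a single bond. The product is a five-membered ring. Three questions stand open. Which partner gives electrons to the other, how far have the new bonds come at the transition state, and what does the climb cost?

On the electron question, the orbitals of the two partners are compared across the pair: the gap from the HOMO of partner A to the LUMO of partner B at B3LYP-D3(BJ)/def2-SVP, 4.7 eV, is smaller than the gap from the HOMO of partner B to the LUMO of partner A at B3LYP-D3(BJ)/def2-SVP, 5.5 eV. Charges are IAO charges and bond orders are Wiberg bond orders in the IAO basis, at B3LYP-D3(BJ)/def2-SVP. The charges at the saddle point then give the direction: partner A has given up 0.16 e of charge at the transition state, and partner B has taken up 0.16 e of charge at the transition state.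

Turning to the geometry, the optimised transition state has C2-C9 at 2.23 Å and C3-N1 at 2.29 Å at the transition state and a single imaginary frequency of 314i cm-1. Its computed shape is exo. How far have the new bonds come? The calculation assigns C2-C9 with a bond order of 0.35 at the transition state and C3-N1 with a bond order of 0.28. Beside them stand C9-N1 with a bond order of 1.59 and C3-N6 with a bond order of 1.44. C2-C9 stands at 33% of its change in bond order, and C3-N1 stands at 27% of its change in bond order. The path runs in one stage, and the transition state is early.

What, then, does the climb cost? Here the level is B3LYP-D3(BJ)/def2-TZVP//B3LYP-D3(BJ)/def2-SVP in the gas phase, energies are told in electronic energy and a barrier is measured from the separated molecules, save where something else is named. The computed climb is a 0.6 kcal/mol barrier in electronic energy above the separated molecules at B3LYP-D3(BJ)/def2-TZVP//B3LYP-D3(BJ)/def2-SVP in the gas phase. Beside it stands a 6.4 kcal/mol barrier in electronic energy above the complex of the two partners at B3LYP-D3(BJ)/def2-TZVP//B3LYP-D3(BJ)/def2-SVP in the gas phase.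

What does it take to bend each partner into shape? The electronic distortion energy of partner B at B3LYP-D3(BJ)/def2-SVP in the gas phase, 6.9 kcal/mol, is smaller than that of partner A, 10.6 kcal/mol. Set against this distortion is an electronic interaction energy of -20.2 kcal/mol between the two distorted partners at the transition state at B3LYP-D3(BJ)/def2-SVP in the gas phase.

Where does the step end? The calculation closes the step with a reaction energy that comes to -43.2 kcal/mol in electronic energy between the separate, relaxed molecules of the two sides at B3LYP-D3(BJ)/def2-TZVP//B3LYP-D3(BJ)/def2-SVP in the gas phase. On the same geometries the more reliable ωB97M-V/def2-TZVP gives this step a reaction energy of -56.6 kcal/mol.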